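`CC(C)/[CH:3]=[S+:9]/[O-:2].C[C:6](c1ncco1)=[CH2:4]`

Five atoms make up the ring in which the bonds change: C3, S9 and O2 from one partner, C4 and C6 from the other. The step is drawn as `CC(C)/[CH:3]=[S+:9]/[O-:2].C[C:6](c1ncco1)=[CH2:4]>>CC(C)[C@H:3]1[S:9][O:2][C@@:6](C)(c2ncco2)[CH2:4]1`. The step drawn here, read from left to right, is a 1,3-dipolar cycloaddition of a sulfine (a thiocarbonyl oxide) to an alkene. In the sulfine `CC(C)/[CH:3]=[S+:9]/[O-:2]`, C3 carries an isopropyl group and one hydrogen and is double-bonded to S9, and S9 bears O2. The formal charges stand on that pair, positive on S9 and negative on O2. The alkene `C[C:6](c1ncco1)=[CH2:4]` has a methylene end, C4, double-bonded to C6, and C6 carries a methyl group and an oxazole ring, attached through the ring carbon between nitrogen and oxygen.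

Read across the arrow, the drawing asks for two new bonds: C3-C4 forms and O2-C6 forms. C3-S9 drops to a single bond, and C4-C6 drops to a single bond. The product `CC(C)[C@H:3]1[S:9][O:2][C@@:6](C)(c2ncco2)[CH2:4]1` holds a five-membered ring. Its members run C3, S9, O2, C6, C4 and back to C3; the isopropyl group stays on C3, and the methyl group and the oxazole ring stay on C6.

The drawing leaves open how the two new bonds share the path and what the passage costs in energy. For what comes next, the level is B3LYP-D3(BJ)/def2-SVP in the gas phase and the energies are given in electronic energy, unless something else is named; a barrier is counted from the complex of the two partners. Likewise, by bond order is meant the Wiberg bond order in the IAO basis.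

The atoms to watch on the way up are the two pairs C3, C4 and O2, C6. At 26% of the stretch of the path in which the bonds change the electronic energy at B3LYP-D3(BJ)/def2-SVP in the gas phase is 9.7 kcal/mol above the complex of the two partners, with C3-C4 at 2.20 Å (bond order 0.34), O2-C6 at 2.61 Å (0.11).

Where does the transition state lie? The transition state lies at 31% of the stretch of the path in which the bonds change, and judged by how far the bond changes have come, the transition state is early. The climb to this saddle point comes out as a 10.0 kcal/mol barrier in electronic energy above the complex of the two partners at B3LYP-D3(BJ)/def2-SVP in the gas phase. Beside it stands an 18.2 kcal/mol barrier in electronic energy above the complex of the two partners at ωB97M-V/def2-TZVP//B3LYP-D3(BJ)/def2-SVP in the gas phase.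

Which of the two new bonds has come further at that saddle point? At the transition state, C3-C4 is further along than O2-C6.

Do C3-C4 and O2-C6 change together or one after the other? Along the path O2-C6 lags behind C3-C4. In the calculation, C3-C4 reaches half of its change at 33% of the stretch of the path in which the bonds change, and O2-C6 reaches half of its change at 74% of that stretch. Along the path the bonds change in one stage.

The remaining view belongs to O2 and C6, the pair that closes the ring, with C3 and C4 beside them. At 99% of the stretch of the path in which the bonds change the electronic energy at B3LYP-D3(BJ)/def2-SVP in the gas phase is 22.8 kcal/mol below the complex of the two partners, with C3-C4 at 1.54 Å (bond order 0.99), O2-C6 at 1.55 Å (0.84).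

The point at 99% of that stretch is not the path's end: its energy stands 9.5 kcal/mol above the minimum at the product end of the path. The calculation gives a -32.3 kcal/mol reaction energy in electronic energy between the minima at the two ends of the path at B3LYP-D3(BJ)/def2-SVP in the gas phase. A basis as small as def2-SVP describes oxidised sulfur poorly. For steps of this kind the more reliable ωB97M-V/def2-TZVP puts the reaction energy about 4 kcal/mol higher than B3LYP-D3(BJ)/def2-SVP does, which would make it about -28 kcal/mol for this step.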